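How high is the barrier for `COC(=O)C[NH2+:5][BH3-:4].CCC[CH:6]=[O:9]>>COC(=O)C[NH:5][BH2:4].CCC[CH2:6][OH:9]`, and what does its transition state look like?

The forecaster pictured two moving hydrogens at its first sight of these structures: H4 on boron should travel to C6 as a hydride, and H5 on nitrogen should travel to O9 as a proton. The step drawn here, read from left to right, is a transfer of two hydrogens from an amine borane to a carbonyl group. Partner A is `[BH3-:4][NH2+:5]CC(=O)OC`, which bears H4, H5, B4 and N5, and partner B is `CCC[CH:6]=[O:9]`, which bears C6 and O9.

Let us read the drawing together before going on. In partner A, N5 is bonded to B4, and the two atoms carry a formal positive and a formal negative charge. N5 also bears a methylene group that leads to the ester group. In partner B, C6 is the carbonyl carbon, double-bonded to O9 and joined to a propyl chain. Two bonds form, H4-C6 and H5-O9, and two break, B4-H4 and H5-N5, while C6-O9 drops to a single bond.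

Now back to the reasoning made from the structures alone. The forecaster reasoned that the hydride transfer would be the demanding part. It thought that the carbon of an unactivated aliphatic aldehyde would be only moderately electrophilic. It also argued that the boron-hydrogen bond would have to stretch substantially before carbon-hydrogen bonding developed. The proton transfer from nitrogen to oxygen was expected to be easier and to come afterwards. At the transition state, H5 should therefore still be bound to N5 at a distance stretched only modestly, with the distance from H5 to O9 still long. The forecaster judged that the ester group would make H5 more acidic and would slightly weaken the hydride-donating power of boron; it concluded that these two effects would largely offset each other. To the forecaster, the propyl chain would be a mild donor that slightly deactivated the carbonyl toward hydride attack. The forecaster guessed a barrier above the complex of the two partners from these considerations. It concluded that the transition state should be central overall, since the hydride transfer would be a good way along while the proton transfer would trail.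

Now we can go through what the calculation gives, one item at a time, beginning with your first question. For that we need an energy scale. What follows is free energy (low modes after Grimme, 1 M) at ωB97M-V/def2-TZVP on geometries from B3LYP-D3(BJ)/def2-SVP in the gas phase, with each barrier counted from the complex of the two partners, wherever nothing else is named. The calculation gives a barrier that comes to 16.1 kcal/mol above the complex of the two partners, in free energy (low modes after Grimme, 1 M) at ωB97M-V/def2-TZVP//B3LYP-D3(BJ)/def2-SVP in the gas phase. The blind forecast of 26.0 kcal/mol for the barrier in free energy (low modes after Grimme, 1 M) above the complex of the two partners at ωB97M-V/def2-TZVP//B3LYP-D3(BJ)/def2-SVP in the gas phase proved 9.9 kcal/mol too high. For the step as a whole, the path has a reaction energy of -16.8 kcal/mol between the minima at the two ends of the path, in free energy (low modes after Grimme, 1 M) at ωB97M-V/def2-TZVP//B3LYP-D3(BJ)/def2-SVP in the gas phase.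

Your second question takes a little longer, so let us go atom by atom. Along the path the bonds change in one stage. Take H5 on its way to O9: the computed path has an H5-O9 distance of 0.97 Å at the product end of the path and an H5-O9 distance of 1.33 Å at the transition state. The forecast of 1.45 Å for H5-O9 proved 0.12 Å too long. Now look at H5 from N5, the atom it leaves: here the optimised structures have an H5-N5 distance of 1.03 Å at the reactant end of the path and an H5-N5 distance of 1.16 Å at the transition state. The forecast of 1.15 Å for H5-N5 proved 0.01 Å too short, which counts as a hit. H4 sits on B4 with a B4-H4 distance of 1.23 Å at the reactant end of the path, and the path carries it to a B4-H4 distance of 1.37 Å at the transition state. On the C6 side come an H4-C6 distance of 1.39 Å and an H4-C6 distance of 1.11 Å at the product end of the path.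

Next we look at the electrons. Bond orders are Wiberg bond orders in the IAO basis and charges are IAO charges, at B3LYP-D3(BJ)/def2-SVP. Between the two molecules, partner A has given up 0.25 e of charge at the transition state, and partner B has taken up 0.25 e of charge at the transition state. Atom by atom, the computed charges set -0.36 e on B4 at the reactant end of the path beside -0.18 e on B4 at the transition state. For the carbonyl oxygen, the same comparison sets -0.42 e on O9 at the reactant end of the path beside -0.55 e on O9 at the transition state. Turning to the frontier orbitals, the gap from the HOMO of partner B to the LUMO of partner A at B3LYP-D3(BJ)/def2-SVP, 6.4 eV, is smaller than the gap from the HOMO of partner A to the LUMO of partner B at B3LYP-D3(BJ)/def2-SVP, 6.7 eV.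

What do the two partners pay to reach the geometry of the transition state? The electronic distortion energy of partner B at B3LYP-D3(BJ)/def2-SVP in the gas phase, 15.2 kcal/mol, is smaller than that of partner A, 22.0 kcal/mol. Against that cost stands an electronic interaction energy of -37.9 kcal/mol between the two distorted partners at the transition state at B3LYP-D3(BJ)/def2-SVP in the gas phase.

That leaves the look of the transition state itself, so let us ask how far each bond has come. The bond order of H5-O9 at the transition state, 0.32, is smaller than that of H4-C6, 0.43, and the bond order of B4-H4 at the transition state, 0.51, is smaller than that of H5-N5, 0.57. Two other bonds deserve a glance, and there the calculation has C6-O9 with a bond order of 1.36 at the transition state and B4-N5 with a bond order of 0.91. Measured as progress, H5-O9 stands at 33% of its change in bond order, and H4-C6 stands at 45% of its change in bond order. On the breaking side, H5-N5 stands at 32% of its change in bond order, and B4-H4 stands at 47% of its change in bond order. At the transition state, H5-N5 is less advanced than B4-H4, and at the transition state, B4-H4 and H4-C6 are about equally far along. The four forming and breaking bonds have made 39% of their change in bond order on average at the transition state. The blind forecast that the transition state would be central does not hold: the transition state is early.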